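The drawing shows a four-membered ring with a ketone in it: `O=C(C(F)(F)F)[C:7]1=[CH:6][C:2](=O)[C@@H:5]1F`. C2 carries the ketone oxygen. C5 carries one fluorine and one hydrogen and is bonded to both C2 and C7. C6 and C7 share the ring double bond, and the trifluoroacetyl group stands on C7.

C2-C5 is the bond that breaks, and the reaction as drawn is `O=C(C(F)(F)F)[C:7]1=[CH:6][C:2](=O)[C@@H:5]1F>>O=C(C(F)(F)F)/[C:7]([CH:6]=[C:2]=O)=[CH:5]\F`. On the way C7-C5 rises to a double bond, C6-C7 drops to a single bond, and C2-C6 gains double-bond character. In the open chain C2 is the central carbon of a ketene, and C5 is bonded to C7 alone among the former ring carbons. The trifluoroacetyl group stays on C7.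

The same ring gives two products, and the paths take their names from them. The Z-alkene path ends at `O=[C:2]=[CH:6]/[C:7](=[CH:5]/F)C(=O)C(F)(F)F`, and the E-alkene path ends at `O=[C:2]=[CH:6]/[C:7](=[CH:5]\F)C(=O)C(F)(F)F`. In the Z-alkene the fluorine on C5 lies across the new double bond from C6, on the side of the trifluoroacetyl group. In the E-alkene it lies on the side of C6.

The forecaster reasoned that the two paths would differ in which way C5 turns as the bond breaks. The fluorine would swing away from the ketene arm on the Z-alkene path; it would swing toward that arm on the E-alkene path. The forecaster reasoned that an inward fluorine would push its lone pairs into the breaking bond, and it expected that this repulsion would destabilize that transition state. The forecaster mistakenly held that an outward fluorine should let the density of the breaking bond reach the empty carbon-fluorine antibonding orbital, and that this contact should stabilize the transition state; in the accepted picture the stabilizing donation runs from a fluorine lone pair into the antibonding orbital of the breaking bond. The forecaster expected that the Z-alkene path would have the lower barrier, and it guessed a definite gap between the two.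

What follows is electronic energy at ωB97M-V/def2-TZVP on geometries from B3LYP-D3(BJ)/def2-SVP in the gas phase wherever nothing else is named, with each barrier counted from the reactant at its lowest located minimum. Taking the two barriers: the blind forecast that the Z-alkene path would have the lower barrier holds: the barrier in electronic energy above the reactant at its lowest located minimum at ωB97M-V/def2-TZVP//B3LYP-D3(BJ)/def2-SVP in the gas phase on the Z-alkene path, 26.0 kcal/mol, is lower than that on the E-alkene path, 35.6 kcal/mol. The blind forecast of 6.0 kcal/mol for the gap by which the Z-alkene path would lie below the other, both barriers taken in electronic energy above the reactant at its lowest located minimum at ωB97M-V/def2-TZVP//B3LYP-D3(BJ)/def2-SVP in the gas phase, came out 3.6 kcal/mol too small.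

The Z-alkene path is favoured over the E-alkene path, of the paths computed: the barrier in electronic energy above the reactant at its lowest located minimum at ωB97M-V/def2-TZVP//B3LYP-D3(BJ)/def2-SVP in the gas phase of the E-alkene path lies 9.6 kcal/mol above that of the Z-alkene path.

Next come the transition states themselves. The transition state is central in both paths. Bond orders are Wiberg bond orders in the IAO basis, at B3LYP-D3(BJ)/def2-SVP. For the one bond that breaks on both paths, the share of its change in bond order that C2-C5 has made at the Z-alkene transition state, 55%, and that at the E-alkene transition state, 56%, are about the same.

Beyond the transition states lie the open chains. The Z-alkene product comes with a reaction energy on the Z-alkene path of -5.5 kcal/mol in electronic energy between the separate, relaxed molecules of the two sides at ωB97M-V/def2-TZVP//B3LYP-D3(BJ)/def2-SVP in the gas phase. The E-alkene product comes with a reaction energy on the E-alkene path of -10.8 kcal/mol in electronic energy between the separate, relaxed molecules of the two sides at ωB97M-V/def2-TZVP//B3LYP-D3(BJ)/def2-SVP in the gas phase.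

A second pair of barriers stands beside the first: the barrier in electronic energy above the reactant at its lowest located minimum at B3LYP-D3(BJ)/def2-SVP in the gas phase on the E-alkene path, 31.5 kcal/mol, is higher than that on the Z-alkene path, 21.7 kcal/mol.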